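Look first at what hangs on the reacting atoms in `FC(F)(F)[C:6]([CH:1]=[CH2:4])=[CH2:9].C/[N:5]=[CH:7]/C1OCCO1>>C[N:5]1[CH2:9][C:6](C(F)(F)F)=[CH:1][CH2:4][C@H:7]1C1OCCO1`. In the diene, the trifluoromethyl group sits on C6, next to the methylene end C9, and the other methylene end, C4, is attached to C1, which carries a hydrogen. In the imine, N5 bears a methyl group, and C7 carries one hydrogen and a five-membered ring with two oxygens in it, joined through the carbon that lies between those oxygens.

The step drawn here, read from left to right, is a hetero-Diels-Alder reaction of a diene with a heterodienophile.

Two bonds form: C4-C7 and C9-N5. C1-C6 rises to a double bond, C4-C1 drops to a single bond, C6-C9 drops to a single bond, and C7-N5 drops to a single bond. The product is a six-membered ring of N5, C9, C6, C1, C4 and C7, with the trifluoromethyl group still on C6 and the oxygen ring still on C7.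

A synthetic chemist wants plain answers from a calculation here. How high is the barrier to closing this ring? How much energy does the step release? And how far apart do those numbers stand from one level of theory to another?

The saddle point and the minima on both sides were optimised at B3LYP-D3(BJ)/def2-SVP, and each other level is a single point on those structures. At the saddle point the reacting atoms form a ring of six atoms, and the shape is endo. Unless something else is named, an energy here is an electronic energy at B3LYP-D3(BJ)/def2-SVP in the gas phase and a barrier is counted from the separated molecules.

The optimised structures themselves give a barrier of 13.4 kcal/mol in electronic energy above the separated molecules at B3LYP-D3(BJ)/def2-SVP in the gas phase. Next comes a barrier of 26.8 kcal/mol in electronic energy above the separated molecules at B3LYP/6-31G(d)//B3LYP-D3(BJ)/def2-SVP in the gas phase. Single points on the same structures then yield a barrier of 20.0 kcal/mol in electronic energy above the separated molecules at B3LYP-D3(BJ)/def2-TZVP//B3LYP-D3(BJ)/def2-SVP in the gas phase. The calculation also provides a barrier of 12.2 kcal/mol in electronic energy above the separated molecules at PBE0-D3(BJ)/def2-SVP//B3LYP-D3(BJ)/def2-SVP in the gas phase. The last level in this run of names yields a barrier of 18.6 kcal/mol in electronic energy above the separated molecules at M06-2X/6-311+G(d,p)//B3LYP-D3(BJ)/def2-SVP in the gas phase.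

Now the energy of the whole step, from the two starting molecules to the ring. The optimised minima give a reaction energy of -40.8 kcal/mol in electronic energy between the separate, relaxed molecules of the two sides at B3LYP-D3(BJ)/def2-SVP in the gas phase. Next comes a reaction energy of -28.9 kcal/mol in electronic energy between the separate, relaxed molecules of the two sides at B3LYP/6-31G(d)//B3LYP-D3(BJ)/def2-SVP in the gas phase. The same minima then yield a reaction energy of -30.7 kcal/mol in electronic energy between the separate, relaxed molecules of the two sides at B3LYP-D3(BJ)/def2-TZVP//B3LYP-D3(BJ)/def2-SVP in the gas phase. The calculation also provides a reaction energy of -50.7 kcal/mol in electronic energy between the separate, relaxed molecules of the two sides at PBE0-D3(BJ)/def2-SVP//B3LYP-D3(BJ)/def2-SVP in the gas phase. The last level yields a reaction energy of -40.5 kcal/mol in electronic energy between the separate, relaxed molecules of the two sides at M06-2X/6-311+G(d,p)//B3LYP-D3(BJ)/def2-SVP in the gas phase.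

What separates each barrier from the one at the level of the optimised structures? Taking the levels in the same order, with B3LYP-D3(BJ)/def2-SVP as the reference, B3LYP/6-31G(d)//B3LYP-D3(BJ)/def2-SVP gives a barrier, counted from the separated molecules, that is 13.4 kcal/mol higher, in electronic energy in the gas phase. For the second, with B3LYP-D3(BJ)/def2-SVP as the reference, B3LYP-D3(BJ)/def2-TZVP//B3LYP-D3(BJ)/def2-SVP gives a barrier, counted from the separated molecules, that is 6.6 kcal/mol higher, in electronic energy in the gas phase. Next, with B3LYP-D3(BJ)/def2-SVP as the reference, PBE0-D3(BJ)/def2-SVP//B3LYP-D3(BJ)/def2-SVP gives a barrier, counted from the separated molecules, that is 1.2 kcal/mol lower, in electronic energy in the gas phase. Finally, with B3LYP-D3(BJ)/def2-SVP as the reference, M06-2X/6-311+G(d,p)//B3LYP-D3(BJ)/def2-SVP gives a barrier, counted from the separated molecules, that is 5.2 kcal/mol higher, in electronic energy in the gas phase.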